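`F[C:1]([CH:9]=[CH2:2])=[CH2:5].O=C/[CH:4]=[CH:6]/c1ccco1`

Six reacting atoms make up the ring in which the bonds change: C5, C1, C9, C2, C6 and C4, in that order, in the reaction `F[C:1]([CH:9]=[CH2:2])=[CH2:5].O=C/[CH:4]=[CH:6]/c1ccco1>>O=C[C@H:4]1[CH2:5][C:1](F)=[CH:9][CH2:2][C@@H:6]1c1ccco1`. One partner is a fluorinated butadiene, the diene, with the fluorine on the inner carbon C1; C9 carries a hydrogen, and C5 and C2 are its two methylene ends. The other partner is an aldehyde with its carbon-carbon double bond, drawn E, right next to the formyl group: C4 carries that formyl group, and C6 carries a furan ring, attached through the ring carbon next to the furan oxygen. The transition state is endo, with formyl as the reference group, and s-cis at that carbonyl. Two bonds form: C2-C6 forms between one diene end and the furan-bearing carbon, and C5-C4 forms between the other end and the formyl-bearing carbon. No single bond breaks. C1-C5, C2-C9 and C6-C4 each drop to a single bond, and C9-C1 rises to a double bond. The product is a cyclohexene, a new ring of six carbons whose one double bond carries the fluorine, with new stereocentres at C4 and C6.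

This reaction's class has a card (the numbers of one class's reactions, counted together), which rests on 51 reactions of our own computing; each is, as drawn, a Diels-Alder reaction; they all pair a 2-substituted open-chain diene with an (E)-1,2-disubstituted alkene; where a reaction has more than one path, the card counts the one that puts the dienophile's carbonyl, cyano or nitro group on its double bond endo (under the diene, towards its two inner carbons) and places the carbon that bears it 1,3 to the diene's substituted carbon on the new ring. Measured from the separated molecules, every barrier here is an electronic energy at ωB97M-V/def2-TZVP//B3LYP-D3(BJ)/def2-SVP in the gas phase. On the card the middle eight tenths of the barriers run from 15.4 kcal/mol to 24.9 kcal/mol, around a median of 19.3 kcal/mol. Tried on its own members, each left out in turn, the median of the others misses the calculated barrier by 2.8 kcal/mol on the mean; 41% of these estimates lie within two kcal/mol. For this reaction, left out of the count, the card says 19.2 kcal/mol. Computed, this reaction's barrier comes to 19.9 kcal/mol. Among the card's barriers this one lies inside the span that holds eight of ten. At 0.7 kcal/mol too low, the estimate's miss is smaller than the card's mean error of 2.8 kcal/mol. For the two forming bonds the card keeps two counts: one of the shorter and one of the longer in each reaction; at the saddle point, the shorter forming bond (C2-C6 here) measures 2.08 Å to 2.22 Å in eight of ten of the card's reactions, 2.16 Å by the card's estimate and 2.17 Å in the calculation; the longer forming bond (C5-C4 here) measures 2.25 Å to 2.47 Å in eight of ten of the card's reactions, 2.33 Å by the card's estimate and 2.27 Å in the calculation.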